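`[CH2:2]=[N+:9]=[N-:5].COc1cccc(C[C:3]#[CH:8])c1>>COc1cccc(C[C:3]2=[CH:8][CH2:2][N:9]=[N:5]2)c1`

`[CH2:2]=[N+:9]=[N-:5].CCOC(=O)C[C:3]#[CH:8]>>CCOC(=O)C[C:3]1=[CH:8][CH2:2][N:9]=[N:5]1`

The two reactions shown share their class: either one, taken from left to right as drawn, is a 1,3-dipolar cycloaddition of a diazo compound to an alkyne.

One group is all that separates the two structures: the 3-methoxyphenyl member has a 3-methoxyphenyl ring where the ethoxycarbonyl member has an ethoxycarbonyl group. On the left-hand side of each reaction stand two molecules: the same diazo compound, with the chain C2, N9, N5, and an alkyne whose triple bond joins C3 and C8. C8 is the end carbon of the alkyne and carries a hydrogen. C3 carries a methylene, and that methylene carries the changed group. On the right-hand side stands one molecule, built on a ring of five atoms: C3, C8, C2, N9 and N5. Two bonds form, the same in both members: C2-C8 and N5-C3. The C2-N9 bond, double on the left, drops to a single bond. The C8-C3 bond, triple on the left, is double on the right. The plus charge on N9 and the minus charge on N5 are gone from the drawing. In the alkyne the changed group stands one carbon away from C3, with the methylene between them. In the product it stands at the same remove, with that methylene attached to the ring at C3, now bonded to N5 and C8.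

Only the level changes; the reaction energies stay electronic and in the gas phase; which member has the lower, that is the more negative, reaction energy is said only for differences above 1.0 kcal/mol; the four numbers rest on the structures optimised at B3LYP-D3(BJ)/def2-SVP; both reaction energies are defined alike: the difference between the separate, relaxed molecules of the two sides, with the left-hand side subtracted.

The 3-methoxyphenyl member's reaction energy at M06-2X/def2-TZVP amounts to -53.5 kcal/mol, the ethoxycarbonyl member's to -55.3 kcal/mol; the two differ by 1.8 kcal/mol, with the ethoxycarbonyl member the lower.

For the reaction energy at ωB97M-V/def2-TZVP the calculation returns -58.3 kcal/mol for the 3-methoxyphenyl member and -59.7 kcal/mol for the ethoxycarbonyl member: the ethoxycarbonyl member is lower in reaction energy by 1.4 kcal/mol.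

On paper, the ethoxycarbonyl member's reaction forwards and the 3-methoxyphenyl member's backwards add up to an exchange, whose energy is the ethoxycarbonyl member's reaction energy less the 3-methoxyphenyl member's.

On going from M06-2X/def2-TZVP to ωB97M-V/def2-TZVP the reaction energy of the 3-methoxyphenyl member shifts by -4.8 kcal/mol, the one of the ethoxycarbonyl member by -4.4 kcal/mol; with its sign, the difference is -1.8 kcal/mol before and -1.4 kcal/mol after the change, 0.4 kcal/mol apart.

The count for this class covers 566 pairs built from 491 reactions: a reaction energy shifts by 5.2 kcal/mol in the median, a difference by 0.4 kcal/mol (sizes only); eight in ten differences change by 0.7 kcal/mol at most; ranking is possible at M06-2X/def2-TZVP for 446 pairs: at ωB97M-V/def2-TZVP the ranking comes out the same in 436, opposite in none, too close to call in 10; this pair was itself counted for the class.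

If a further pair from the class is to be judged, take the difference at ωB97M-V/def2-TZVP to be its value at M06-2X/def2-TZVP: within 0.7 kcal/mol of that value eight times out of ten; in 436 of the 446 ranked pairs the lower member stays the same; for a single reaction energy the median shift is 5.2 kcal/mol: at least twice a difference's 0.4 kcal/mol; whether either level is right in itself, these counts do not say.

Carried over unchanged, this pair's difference would be off by 0.4 kcal/mol, within the 0.7 kcal/mol allowed; the ranking is the same both times: the ethoxycarbonyl member lies lower at M06-2X/def2-TZVP and at ωB97M-V/def2-TZVP.

How often such an estimate holds was counted on some computed cases of the class; for further cases it may hold less often.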